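`C[S@@:2]([CH2:9][CH:8]=[CH2:3])=[N:4]S(=O)(=O)c1cccc(F)c1`

Notes to self on this sulfur system. S2 carries three things: a methyl group, N4 through a double bond, and an allyl chain attached at C9. N4 bears a sulfonyl group with a fluorophenyl ring, the fluorine meta to the sulfonyl carbon. In the chain, C9 is the methylene on sulfur, C8 is the middle carbon, and C3 is the terminal alkene carbon, two atoms away from C9.

The step as drawn: `C[S@@:2]([CH2:9][CH:8]=[CH2:3])=[N:4]S(=O)(=O)c1cccc(F)c1>>C[S:2][N:4](S(=O)(=O)c1cccc(F)c1)[CH2:3][CH:8]=[CH2:9]`.

Reading across, C3-N4 forms and C9-S2 breaks. C3-C8 and S2-N4 drop to single bonds and C8-C9 rises to a double bond. The methyl group stays on sulfur, the sulfonyl group stays on nitrogen, and sulfur and nitrogen remain bonded to each other.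

The step drawn here, read from left to right, is a [2,3] rearrangement of an allyl sulfilimine to an N-allyl sulfenamide.

The saddle point and the minima on both sides were optimised at B3LYP-D3(BJ)/def2-SVP in the gas phase. Every other level here is a single point on those structures. So what is open: how far does the barrier differ from one level to the next, and how high is it at each? And what happens to the reaction energy across the same levels?

Convention for everything below: the level is B3LYP-D3(BJ)/def2-SVP in the gas phase, the energies are given in electronic energy and a barrier is counted from the reactant at its lowest located minimum, unless something else is named.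

Shifts come before barriers, beginning with the dispersion term. At B3LYP-D3(BJ)/def2-SVP, in electronic energy, the D3(BJ) dispersion term lowers the barrier, counted from the reactant at its lowest located minimum, by 1.6 kcal/mol.

Now the same functional with another basis set: set against B3LYP-D3(BJ)/def2-SVP, B3LYP-D3(BJ)/def2-TZVP//B3LYP-D3(BJ)/def2-SVP raises the barrier, counted from the reactant at its lowest located minimum, by 3.5 kcal/mol; both barriers are in electronic energy in the gas phase.

Next is a change of both functional and basis set: set against B3LYP-D3(BJ)/def2-SVP, M06-2X/6-31G(d)//B3LYP-D3(BJ)/def2-SVP raises the barrier, counted from the reactant at its lowest located minimum, by 6.5 kcal/mol; both barriers are in electronic energy in the gas phase.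

The last level also changes both: set against B3LYP-D3(BJ)/def2-SVP, ωB97M-V/def2-TZVP//B3LYP-D3(BJ)/def2-SVP raises the barrier, counted from the reactant at its lowest located minimum, by 10.4 kcal/mol; both barriers are in electronic energy in the gas phase.

Now the barriers themselves, in the same order of levels: one set of structures, the saddle point and the minima on both sides as optimised at B3LYP-D3(BJ)/def2-SVP, gives a barrier in electronic energy above the reactant at its lowest located minimum in the gas phase of 14.5 kcal/mol at B3LYP-D3(BJ)/def2-SVP, 16.1 kcal/mol at B3LYP/def2-SVP, 18.0 kcal/mol at B3LYP-D3(BJ)/def2-TZVP, 21.0 kcal/mol at M06-2X/6-31G(d) and 24.9 kcal/mol at ωB97M-V/def2-TZVP.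

Then the energy between the two ends of the step, with the levels taken in that order again. The geometry's own level has a -24.9 kcal/mol reaction energy at B3LYP-D3(BJ)/def2-SVP in the gas phase, in electronic energy, between the reactant and the product, each at its lowest located minimum. Dropping the dispersion term gives a -24.8 kcal/mol reaction energy at B3LYP/def2-SVP//B3LYP-D3(BJ)/def2-SVP in the gas phase, in electronic energy, between the reactant and the product, each at its lowest located minimum. With the other basis set, the entry is a -15.7 kcal/mol reaction energy at B3LYP-D3(BJ)/def2-TZVP//B3LYP-D3(BJ)/def2-SVP in the gas phase, in electronic energy, between the reactant and the product, each at its lowest located minimum. The next single point comes to a -24.9 kcal/mol reaction energy at M06-2X/6-31G(d)//B3LYP-D3(BJ)/def2-SVP in the gas phase, in electronic energy, between the reactant and the product, each at its lowest located minimum. Closing the list is a -17.5 kcal/mol reaction energy at ωB97M-V/def2-TZVP//B3LYP-D3(BJ)/def2-SVP in the gas phase, in electronic energy, between the reactant and the product, each at its lowest located minimum.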